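In the reaction `C/[N+:3]([CH2-:8])=[CH:1]\c1ccc([N+](=O)[O-])cc1.Cl[C:5]#[CH:9]>>C[N:3]1[CH2:8][CH:9]=[C:5](Cl)[C@@H:1]1c1ccc([N+](=O)[O-])cc1`, the ylide `[CH2-:8]/[N+:3](C)=[CH:1]/[c:4]1ccc([N+](=O)[O-])cc1` has N3 at its centre, and N3 bears a methyl group. A para-nitrophenyl group sits on C1, while C8 is an unsubstituted methylene end. Its partner `[CH:9]#[C:5]Cl` is a terminal alkyne with chlorine on C5 and hydrogen on C9; this pair makes up the chloro member. In the methyl member the ylide stays the same, and a methyl group replaces the chlorine on C5, giving the partner `[CH:9]#[C:5]C`. Two bonds form in each member, C1-C5 and C8-C9, while C5-C9 drops to a double bond and C1-N3 drops to a single bond. The product of the chloro member is `C[N:3]1[CH2:8][CH:9]=[C:5](Cl)[C@@H:1]1c1ccc([N+](=O)[O-])cc1`, a five-membered ring containing N3. The group that is changed thus stands directly on an atom that gains a bond, and that atom bonds to the aryl-bearing carbon of the ylide.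

From the structures one would expect the ylide to give electrons into the empty pi orbital of the alkyne. The forecaster expected chlorine to lower that orbital by its inductive pull and to make the alkyne a better acceptor. A methyl group should do the opposite and make the alkyne a poorer acceptor. The forecaster concluded that the chloro member would have the lower barrier. It also guessed a value for the gap between the two barriers.

Unless something else is named, an energy here is an electronic energy at ωB97M-V/def2-TZVP on geometries from B3LYP-D3(BJ)/def2-SVP in the gas phase and a barrier is counted from the separated molecules. As to the direction of the effect, the blind forecast that the chloro member would have the lower barrier holds: the barrier in electronic energy above the separated molecules at ωB97M-V/def2-TZVP//B3LYP-D3(BJ)/def2-SVP in the gas phase for the methyl member, 2.0 kcal/mol, is higher than that for the chloro member, 0.2 kcal/mol. The blind forecast of 3.0 kcal/mol for the gap by which the chloro member would lie below the other, both barriers taken in electronic energy above the separated molecules at ωB97M-V/def2-TZVP//B3LYP-D3(BJ)/def2-SVP in the gas phase, came out 1.2 kcal/mol too large, which counts as a hit. In the calculation, the barrier in electronic energy above the separated molecules at ωB97M-V/def2-TZVP//B3LYP-D3(BJ)/def2-SVP in the gas phase of the chloro member lies 1.8 kcal/mol below that of the methyl member.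

Attention now turns to the two transition states, and to the atoms of the new bonds one at a time. The charges are IAO charges and the bond orders are of Wiberg's kind, in the IAO basis, at B3LYP-D3(BJ)/def2-SVP. C5 carries the group that was changed, and the computed structures give this result: the charge on C5 at the transition state of the methyl member, -0.04 e, is more positive than that at the transition state of the chloro member, -0.14 e. At the methylene end of the ylide, the charge on C8 at the transition state of the chloro member, -0.25 e, is more negative than that at the transition state of the methyl member, -0.22 e.

How evenly do C1-C5 and C8-C9 change? The synchronicity at the transition state of the methyl member, 0.78, is smaller than that at the transition state of the chloro member, 0.89, and at the transition state of the chloro member, C8-C9 and C1-C5 are about equally far along. Across the reacting atoms, the two members are about the same in the mean share of their change in bond order that the two forming bonds have made, the charge on C1 and the charge on C9, all at the transition state. As for the position on the path, the transition state is early in both members.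

The path ends at the ring, and for this end point the reaction energy in electronic energy between the separate, relaxed molecules of the two sides at ωB97M-V/def2-TZVP//B3LYP-D3(BJ)/def2-SVP in the gas phase for the chloro member, -94.5 kcal/mol, is lower than that for the methyl member, -86.5 kcal/mol. Another pair of barriers completes the account: the barrier in electronic energy above the separated molecules at B3LYP-D3(BJ)/def2-SVP in the gas phase for the chloro member, -1.6 kcal/mol, is lower than that for the methyl member, -0.4 kcal/mol.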